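The reaction `CC(=O)[C:7]1=[CH:10][C@H:3]2[O:9][C:11](=O)[C@:4]1(C(F)(F)F)[CH:1]=[CH:6]2>>O=[C:11]=[O:9].CC(=O)[c:7]1[c:4](C(F)(F)F)[cH:1][cH:6][cH:3][cH:10]1` starts from a neutral molecule in which C4 bears the trifluoromethyl group and is bonded to C11, C7 and C1, while C3 bears one hydrogen and is bonded to O9, C6 and C10. C7, a neighbour of C4, bears the acetyl group and is doubly bonded to C10, which bears one hydrogen. C1 and C6 each bear one hydrogen and are joined by a drawn double bond, with C1 bonded to C4 and C6 bonded to C3. C11 is the carbonyl carbon of a cyclic ester, and O9 is the ester oxygen between C11 and C3. Three paths connect C3 and C4: one through C10 and C7, one through C6 and C1, and one through O9 and C11. In the reaction, C4-C11 breaks and C3-O9 breaks. C11 leaves with its carbonyl oxygen and with O9 as carbon dioxide, in which O9-C11 rises to a double bond. The carbons C1, C6, C3, C10, C7 and C4 now make up a new benzene ring, where C4 has the trifluoromethyl group and C3 its hydrogen as their single substituents.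

30 reactions that we have computed ourselves make up a card (a summary in numbers, counted over reactions of one class) of this reaction's class: each is, as drawn, a retro-Diels-Alder loss of carbon dioxide from the bicyclic adduct of a 2-pyrone and an alkyne; these reactions all start from the adduct of a 2-pyrone with one group at position 3, and a terminal alkyne; in all they have 16 to 22 non-hydrogen atoms. The level is ωB97M-V/def2-TZVP//B3LYP-D3(BJ)/def2-SVP in the gas phase, the energies are electronic, and a barrier counts from the minimum at the reactant end of the path. The card's barriers: median 18.9 kcal/mol; eight in ten from 17.3 kcal/mol to 20.0 kcal/mol. The card checks itself: one member is left out and estimated by the median of the rest, and so each in turn; the mean miss is 0.7 kcal/mol, and 97% of the members are met within two kcal/mol. This reaction's own estimate, made without it, is 18.8 kcal/mol. Computed, this reaction's barrier comes to 19.3 kcal/mol. This reaction's barrier falls inside the span of eight of ten of the card's barriers. 0.5 kcal/mol too low: so the estimate came out, a miss smaller than the card's mean error of 0.7 kcal/mol. At the saddle point, C4-C11: between 1.76 Å and 1.84 Å in eight of ten of the card's reactions, 1.79 Å by the card's estimate, 1.78 Å in the calculation; C3-O9: between 1.86 Å and 1.92 Å in eight of ten of the card's reactions, 1.90 Å by the card's estimate, 1.91 Å in the calculation.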